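`C[C:1](C)=[N+:2]=[N-:9].c1coc(C[C:5]#[CH:4])n1>>C[C:1]1(C)[N:2]=[N:9][CH:4]=[C:5]1Cc1ncco1`

`C[C:1](C)=[N+:2]=[N-:9].c1cc(C[C:5]#[CH:4])co1>>C[C:1]1(C)[N:2]=[N:9][CH:4]=[C:5]1Cc1ccoc1`

Taken from left to right as drawn, the one reaction is a 1,3-dipolar cycloaddition of a diazo compound to an alkyne and so is the other.

In the oxazol-2-yl member and the 3-furyl member alike, the left-hand side holds the same diazo compound, a chain C1, N2, N9 with two methyl groups on C1, beside a terminal alkyne whose C4 carries hydrogen and whose C5 carries a methylene carbon. The right-hand side of each member is one molecule with a five-membered ring of C1, N2, N9, C4 and C5. Two bonds are new on that side: C1-C5 forms between the diazo carbon and the inner alkyne carbon, and N9-C4 forms between the terminal nitrogen and the terminal alkyne carbon. C1-N2 drops to a single bond. The triple bond C5-C4 of the left-hand side stands as a double bond in the ring, and the formal charges on N2 and N9 are gone. The changed group is the ring on the methylene carbon: the oxazol-2-yl member has an oxazol-2-yl group there, bound through the ring carbon between oxygen and nitrogen, and the 3-furyl member has a 3-furyl group, bound through a ring carbon with two carbon neighbours. On both sides of each member, the ring carbon through which this group is bound lies two bonds away from C5.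

Reactants and products keep the structures optimised at B3LYP-D3(BJ)/def2-SVP, where their harmonic frequencies are computed as well; either member's reaction energy is a difference between the separate, relaxed molecules of the two sides: right-hand side less left-hand side; the level B3LYP-D3(BJ)/def2-SVP and the gas phase are common to the four reaction energies; lower means more negative or less positive, and a lower member is named only where the two differ by more than 1.0 kcal/mol; in the zero-point-corrected energy each molecule's electronic energy is raised by the zero-point energy of its harmonic vibrations. In electronic energy the reaction energy of the oxazol-2-yl member is -59.2 kcal/mol and that of the 3-furyl member -57.9 kcal/mol; the oxazol-2-yl member's reaction energy is the lower of the two, by 1.3 kcal/mol. The oxazol-2-yl member's reaction energy in the zero-point-corrected energy amounts to -53.9 kcal/mol, the 3-furyl member's to -52.7 kcal/mol; the two differ by 1.2 kcal/mol, with the oxazol-2-yl member the lower. The difference, the 3-furyl member's reaction energy less the oxazol-2-yl member's, is itself a reaction energy: that of a formal exchange, the 3-furyl member's reaction run forwards and the oxazol-2-yl member's run backwards. As the kind of energy changes, the oxazol-2-yl member's reaction energy shifts by +5.3 kcal/mol, the 3-furyl member's by +5.2 kcal/mol; the difference was +1.3 kcal/mol and becomes +1.2 kcal/mol: a change of 0.1 kcal/mol. The count for this class covers 329 pairs built from 315 reactions: signs aside, the median is 4.7 kcal/mol for a reaction energy's shift and 0.2 kcal/mol for a difference's change, and 0.5 kcal/mol bounds the change in eight pairs out of ten; a lower member can be named in electronic energy in 261 pairs: in the zero-point-corrected energy the same member is lower in 257, the other in none, and the call is too close in 4; this pair was itself counted. Looking ahead to the next pair of this class, the difference in electronic energy serves as the estimate in the zero-point-corrected energy, to within 0.5 kcal/mol eight times out of ten; the ranking is kept in 257 of 261 ranked pairs; one reaction energy alone shifts by 4.7 kcal/mol in the median, at least double the 0.2 kcal/mol of a difference; whether the harmonic treatment is right in itself, these counts do not say. For this pair the rule is off by 0.1 kcal/mol, a miss within the 0.5 kcal/mol that covers eight pairs in ten; the ranking is the same both times: the oxazol-2-yl member lies lower in electronic energy and in the zero-point-corrected energy.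

How often such an estimate holds was counted on some computed cases of the class; for further cases it may hold less often.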